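`C/[N+:1]([O-:4])=[CH:8]/c1ccc(F)cc1.N#CC[C:2]#[CH:5]`

Two new bonds have to be made, C8-C5 and O4-C2, and you read them off the reaction as drawn: `C/[N+:1]([O-:4])=[CH:8]/c1ccc(F)cc1.N#CC[C:2]#[CH:5]>>C[N:1]1[O:4][C:2](CC#N)=[CH:5][C@@H:8]1c1ccc(F)cc1`. As drawn, from left to right, this step is a 1,3-dipolar cycloaddition of a nitrone to an alkyne. What else changes in the drawing? C8-N1 drops to a single bond, and C5-C2 drops to a double bond. Now look at the two ends. On the left, N1 carries a positive formal charge and O4 a negative one; on the right, both charges are gone. N1, O4, C2, C5 and C8 now form a ring of five atoms, with the methyl group on N1, the cyanomethyl chain on C2 and the fluorophenyl ring on C8.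

So here is our question for today: how high is the barrier? When somebody quotes one number, which number is it? What happens to it when you keep the structures and swap the method? And what happens when the molecules sit in a continuum?

Start with a convention. Energies are given in electronic energy at ωB97M-V/def2-TZVP//B3LYP-D3(BJ)/def2-SVP in the gas phase and a barrier is counted from the separated molecules, unless something else is named. On that footing, the calculation gives a barrier of 12.5 kcal/mol in electronic energy above the separated molecules at ωB97M-V/def2-TZVP//B3LYP-D3(BJ)/def2-SVP in the gas phase.

Now hold the saddle point and the minima fixed and change only the method behind the energy. How far does the number travel? The barrier in electronic energy above the separated molecules in the gas phase, always with the saddle point and the minima on both sides as optimised at B3LYP-D3(BJ)/def2-SVP, comes to 8.4 kcal/mol at B3LYP-D3(BJ)/def2-SVP, 7.6 kcal/mol at B3LYP-D3(BJ)/6-31G(d), 9.6 kcal/mol at M06-2X/6-31G(d), 14.4 kcal/mol at M06-2X/def2-TZVP and 12.5 kcal/mol at ωB97M-V/def2-TZVP.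

You can measure these against the level of the geometries themselves. Begin with a change of basis set: going from B3LYP-D3(BJ)/def2-SVP to B3LYP-D3(BJ)/6-31G(d)//B3LYP-D3(BJ)/def2-SVP, in electronic energy in the gas phase, moves the barrier, counted from the separated molecules, by 0.8 kcal/mol: the two values count as about the same. Change the functional on that same basis set, and going from B3LYP-D3(BJ)/def2-SVP to M06-2X/6-31G(d)//B3LYP-D3(BJ)/def2-SVP, in electronic energy in the gas phase, raises the barrier, counted from the separated molecules, by 1.2 kcal/mol. Move to the other basis set with that functional, and going from B3LYP-D3(BJ)/def2-SVP to M06-2X/def2-TZVP//B3LYP-D3(BJ)/def2-SVP, in electronic energy in the gas phase, raises the barrier, counted from the separated molecules, by 6.0 kcal/mol.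

What does a surrounding medium do to this climb? Take one solvent: the barrier, counted from the separated molecules, rises by 4.2 kcal/mol on the way from the gas phase into a conductor-like polarizable continuum model of acetonitrile, at B3LYP-D3(BJ)/def2-SVP, in electronic energy. With a second model of that solvent, the barrier, counted from the separated molecules, rises by 3.9 kcal/mol on the way from the gas phase into the SMD (solvation model based on density) continuum model of acetonitrile, at B3LYP-D3(BJ)/def2-SVP, in electronic energy. Now change the solvent: the barrier, counted from the separated molecules, rises by 2.3 kcal/mol on the way from the gas phase into a conductor-like polarizable continuum model of toluene, at B3LYP-D3(BJ)/def2-SVP, in electronic energy. With its second model, the barrier, counted from the separated molecules, rises by 2.5 kcal/mol on the way from the gas phase into the SMD (solvation model based on density) continuum model of toluene, at B3LYP-D3(BJ)/def2-SVP, in electronic energy.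

One last question: where does the step lead? The path shows a reaction energy of -33.6 kcal/mol in electronic energy between the minima at the two ends of the path at B3LYP-D3(BJ)/def2-SVP in the gas phase. The step has a reaction energy of -39.5 kcal/mol in electronic energy between the minima at the two ends of the path at ωB97M-V/def2-TZVP//B3LYP-D3(BJ)/def2-SVP in the gas phase.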